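The two reactions as drawn are `CO[C:4]1=[C:2](Cl)[CH2:8][O:1][C:6](=O)[CH2:3]1>>CO[C:4]([C:2](Cl)=[CH2:8])=[CH2:3].O=[C:6]=[O:1]` for the methoxy member and `CCC[C:4]1=[C:2](Cl)[CH2:8][O:1][C:6](=O)[CH2:3]1>>CCC[C:4]([C:2](Cl)=[CH2:8])=[CH2:3].O=[C:6]=[O:1]` for the propyl member. The pair shown is made of two reactions of a single class: from left to right as drawn, a retro-hetero-Diels-Alder loss of carbon dioxide from a 3,6-dihydro-2-pyranone to a diene each time.

Both reactions begin with one molecule and end with two. Each left-hand side is a six-membered ring with one ring oxygen, a carbonyl group and a chlorine atom. Each right-hand side holds an open-chain diene bearing that chlorine atom, and carbon dioxide. The bond changes are the same in the methoxy member and the propyl member. C3-C6 and C8-O1 break, which opens the ring; C6 and O1 belong to the carbon dioxide, and C3, C4, C2 and C8 to the diene. C4-C2 drops to a single bond. C3-C4 and C2-C8 each rise to a double bond, and so does O1-C6. The one group that is changed stands on C4: a methoxy group, bonded through its oxygen, in the methoxy member, and a propyl group, bonded through its end carbon, in the propyl member. On the left-hand side, C4 is a ring carbon of the C4-C2 double bond, next to C3, the atom that loses its bond to C6. On the right-hand side, the group is on C4 again, an inner carbon of the diene, between C2 and the methylene end C3.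

Neither the kind of energy nor the medium changes: each number is an electronic reaction energy in the gas phase; a difference of 1.0 kcal/mol or less is too close to call; above that, the lower reaction energy is the more negative or less positive one; for both members the reaction energy is taken between the separate, relaxed molecules of the two sides, right-hand side less left-hand side; the structures of reactants and products were optimised once, at B3LYP-D3(BJ)/def2-SVP, and both levels use them. The reaction energies at B3LYP/def2-SVP are -5.8 kcal/mol (the methoxy member) and 0.5 kcal/mol (the propyl member); the difference comes to 6.3 kcal/mol, and the lower value belongs to the methoxy member. At B3LYP-D3(BJ)/def2-SVP the methoxy member shows a reaction energy of -1.4 kcal/mol, the propyl member one of 4.8 kcal/mol, so that the methoxy member lies 6.2 kcal/mol lower. Subtracting the methoxy member's reaction energy from the propyl member's gives the energy of a formal exchange: the propyl member's reaction forwards, the methoxy member's backwards. The step from B3LYP/def2-SVP to B3LYP-D3(BJ)/def2-SVP changes the reaction energy of the methoxy member by +4.4 kcal/mol and that of the propyl member by +4.3 kcal/mol; with its sign, the difference is +6.3 kcal/mol before and +6.2 kcal/mol after the change, 0.1 kcal/mol apart. Within the class (387 counted pairs from 306 reactions), this change of level shifts a reaction energy by 4.5 kcal/mol and the difference within a pair by 0.4 kcal/mol, median sizes; in eight pairs out of ten the difference changes by at most 0.9 kcal/mol; of 276 pairs with a lower member at B3LYP/def2-SVP, that member is still the lower at B3LYP-D3(BJ)/def2-SVP in 258, the other one in none, and the call is too close in 18; this pair is part of that count. If a further pair from the class is to be judged, the difference at B3LYP/def2-SVP serves as the estimate at B3LYP-D3(BJ)/def2-SVP, to within 0.9 kcal/mol eight times out of ten; the lower member stays the lower in 258 of 276 pairs that can be ranked; the 0.4 kcal/mol of a difference compares with 4.5 kcal/mol for a reaction energy on its own: at least double; the counts compare one setting with the other and give no verdict on either level. Held against that rule, this pair's difference changes by 0.1 kcal/mol, within the rule's 0.9 kcal/mol; the methoxy member stays the lower member, at B3LYP/def2-SVP and at B3LYP-D3(BJ)/def2-SVP.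

How often such an estimate holds was counted on some computed cases of the class; for further cases it may hold less often.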